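I start with the bonds to make and break in `Cl/[CH:8]=[CH:2]/[CH:5]=[CH:9]/CCC/[CH:6]=[CH:4]/Cl>>Cl[C@@H:8]1[CH:2]=[CH:5][C@@H:9]2CCC[C@@H:6]2[C@H:4]1Cl`. C8-C4 forms. C9-C6 forms. Those are the two new bonds. C2-C5 rises to a double bond. C8-C2 drops to a single bond. C5-C9 drops to a single bond. C4-C6 drops to a single bond. Nothing breaks outright.

Now I read the chain. C8 and C4 each carry a chlorine. C9 and C6 are linked by three methylene groups. C8, C2, C5 and C9 make up the diene. C4 and C6 hold the other double bond, at the far end of the methylene links. The step drawn here, read from left to right, is an intramolecular Diels-Alder reaction.

I count the rings in the product. C8, C2, C5, C9, C6 and C4 close a six-membered ring. C9, C6 and the three methylene carbons close a five-membered ring. The two rings share C9-C6.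

The saddle point and the minima on both sides were optimised at B3LYP-D3(BJ)/def2-SVP in the gas phase. At that saddle point the ring fusion is cis.

Three questions stay open. How high is the barrier? How far does that number differ from level to level on these optimised structures? What is the reaction energy at each level?

Unless something else is named, barriers are counted from the reactant at its lowest located minimum and given in electronic energy, in the gas phase, at B3LYP-D3(BJ)/def2-SVP.

I take the shifts one level at a time. Going from B3LYP-D3(BJ)/def2-SVP to B3LYP-D3(BJ)/6-31G(d)//B3LYP-D3(BJ)/def2-SVP, in electronic energy in the gas phase, moves the barrier, counted from the reactant at its lowest located minimum, by 0.6 kcal/mol: the two values count as about the same. I note that and go on to the remaining level. Going from B3LYP-D3(BJ)/def2-SVP to M06-2X/6-31G(d)//B3LYP-D3(BJ)/def2-SVP, in electronic energy in the gas phase, raises the barrier, counted from the reactant at its lowest located minimum, by 2.8 kcal/mol.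

Now the barriers themselves. The barrier in electronic energy above the reactant at its lowest located minimum in the gas phase, always with the saddle point and the minima on both sides as optimised at B3LYP-D3(BJ)/def2-SVP, comes to 24.3 kcal/mol at B3LYP-D3(BJ)/def2-SVP, 24.9 kcal/mol at B3LYP-D3(BJ)/6-31G(d) and 27.1 kcal/mol at M06-2X/6-31G(d).

One question remains, and I take it level by level in the same order. The step carries a -35.6 kcal/mol reaction energy in electronic energy between the reactant and the product, each at its lowest located minimum at B3LYP-D3(BJ)/def2-SVP in the gas phase. For the next level I write down a -35.6 kcal/mol reaction energy in electronic energy between the reactant and the product, each at its lowest located minimum at B3LYP-D3(BJ)/6-31G(d)//B3LYP-D3(BJ)/def2-SVP in the gas phase. For the remaining level I write down a -41.1 kcal/mol reaction energy in electronic energy between the reactant and the product, each at its lowest located minimum at M06-2X/6-31G(d)//B3LYP-D3(BJ)/def2-SVP in the gas phase.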